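The fluoro member: `CO[C:7]1=[C:2](F)[CH2:4][N:3]=[N:6][CH2:1]1>>CO[C:7]([C:2](F)=[CH2:4])=[CH2:1].[N:3]#[N:6]`

The 2-pyridyl member: `CO[C:7]1=[C:2](c2ccccn2)[CH2:4][N:3]=[N:6][CH2:1]1>>CO[C:7]([C:2](c1ccccn1)=[CH2:4])=[CH2:1].[N:3]#[N:6]`

The pair shown is made of two reactions of a single class: from left to right as drawn, a retro-Diels-Alder loss of dinitrogen from a 3,6-dihydropyridazine to a diene each time.

Same in both reactions: the left-hand side is one molecule, a six-membered ring running C1, N6, N3, C4, C2, C7 and back to C1. It has a double bond between N3 and N6, another between C2 and C7, and a methoxy group on C7. C1 and C4 are the two methylene carbons of the ring. The right-hand side is two molecules: an open chain of C4, C2, C7 and C1, plus dinitrogen made of N3 and N6.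

Now the bonds, once for both. C4-N3 breaks. C1-N6 breaks. C4-C2 rises to a double bond, and so does C7-C1. C2-C7 drops to a single bond. N6-N3 rises to a triple bond.

The one group that changes sits on C2. In the fluoro member it is a fluorine atom; in the 2-pyridyl member it is a pyridine ring, joined to C2 through the ring carbon next to its nitrogen. On both sides of each reaction the group stays on C2, which is itself an atom whose bonds change. C4, which loses its bond to N3, is the neighbour of C2.

Only the medium changes; the reaction energies stay electronic and at B3LYP-D3(BJ)/def2-SVP; reactants and products keep their gas-phase structures, and the solvent model is applied to these in a single-point calculation; one definition serves both members: right-hand side less left-hand side, taken between the separate, relaxed molecules of the two sides; lower means further towards the negative; at 1.0 kcal/mol or less apart, two reaction energies are too close to call.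

Taken in the gas phase, the reaction energy is -38.6 kcal/mol in the fluoro member's case and -30.1 kcal/mol in the 2-pyridyl member's; the difference comes to 8.5 kcal/mol, and the lower value belongs to the fluoro member.

The reaction energies in a conductor-like polarizable continuum model of toluene are -36.9 kcal/mol (the fluoro member) and -28.2 kcal/mol (the 2-pyridyl member); the fluoro member's reaction energy is the lower of the two, by 8.7 kcal/mol.

Run the 2-pyridyl member's reaction forwards and the fluoro member's backwards, on paper: the energy of that exchange is the 2-pyridyl member's reaction energy less the fluoro member's.

The shifts from the gas phase to the conductor-like model of toluene are +1.7 kcal/mol (the fluoro member) and +1.9 kcal/mol (the 2-pyridyl member); the difference between the two changes by 0.2 kcal/mol, from +8.5 kcal/mol to +8.7 kcal/mol.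

Within the class (315 counted pairs from 253 reactions), one reaction energy shifts by 1.7 kcal/mol and a pair's difference by 0.2 kcal/mol (median sizes); in eight pairs out of ten the difference changes by 0.4 kcal/mol at most; for the 240 pairs that can be ranked in the gas phase, the ranking in the conductor-like model of toluene is the same in 233, reversed in none and too close to call in 7; this pair was itself counted.

For a pair of the class that was not counted, carry the difference in the gas phase over unchanged; eight times out of ten the difference in the conductor-like model of toluene lies within 0.4 kcal/mol of that; the lower member stays the lower in 233 of 240 pairs that can be ranked; one reaction energy alone shifts by 1.7 kcal/mol in the median, at least double the 0.2 kcal/mol of a difference; the 0.4 kcal/mol reflects how the differences scatter, not how accurate the continuum model is.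

Carried over unchanged, this pair's difference would be off by 0.2 kcal/mol, within the 0.4 kcal/mol allowed; the fluoro member stays the lower member, in the gas phase and in the conductor-like model of toluene.

How often such an estimate holds was counted on some computed cases of the class; for further cases it may hold less often.

On the same geometries the more reliable ωB97M-V/def2-TZVP gives gas-phase reaction energies of -44.2 kcal/mol for the fluoro member and -38.1 kcal/mol for the 2-pyridyl member.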